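Reaction as drawn first: `FC(F)[CH2:5][OH:1].C/[N:6]=[CH:4]/c1ccco1>>FC(F)[CH:5]=[O:1].C[NH:6][CH2:4]c1ccco1`. Reading the left side, C5 carries O1, H5, one further hydrogen and the difluoromethyl group, and O1 carries H1. On the other molecule, C4 is joined to the furan ring and doubly bonded to N6, and N6 carries a methyl group. Comparing the two sides, H5 leaves C5 for C4, and H1 leaves O1 for N6. H5-C4 and H1-N6 form; H5-C5 and O1-H1 break. In the drawn products, C5-O1 rises to a double bond and C4-N6 drops to a single bond.

As drawn, from left to right, this step is an uncatalysed transfer of two hydrogens from an alcohol to an imine.

Note to self on where the structures come from: the saddle point and the minima on both sides were optimised at B3LYP-D3(BJ)/def2-SVP, and every other level here is a single point on those geometries. What I want to pin down for this one saddle point: what does going to each other level do to the barrier, and how high is the barrier at each of them? And what happens to the reaction energy?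

The setting, unless another is named: electronic energy, B3LYP-D3(BJ)/def2-SVP, the gas phase, with a barrier measured from the separated molecules.

Shifts first, taking the levels by their names. Start with the pair that shares a functional and differs in basis set: from B3LYP-D3(BJ)/def2-SVP to B3LYP-D3(BJ)/def2-TZVP//B3LYP-D3(BJ)/def2-SVP the barrier, counted from the separated molecules, rises by 5.8 kcal/mol; both barriers are in electronic energy in the gas phase. Next, the level with a third basis set: from B3LYP-D3(BJ)/def2-SVP to B3LYP/6-31G(d)//B3LYP-D3(BJ)/def2-SVP the barrier, counted from the separated molecules, rises by 8.3 kcal/mol (this shift includes the effect of dropping the dispersion correction); both barriers are in electronic energy in the gas phase. Then a different functional on the basis set of the geometry's own level: from B3LYP-D3(BJ)/def2-SVP to ωB97X-D/def2-SVP//B3LYP-D3(BJ)/def2-SVP the barrier, counted from the separated molecules, rises by 4.0 kcal/mol; both barriers are in electronic energy in the gas phase. Last, another functional again, on the basis set of the first shift: from B3LYP-D3(BJ)/def2-SVP to ωB97M-V/def2-TZVP//B3LYP-D3(BJ)/def2-SVP the barrier, counted from the separated molecules, rises by 10.9 kcal/mol; both barriers are in electronic energy in the gas phase.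

Now the barriers themselves, in the same order. The geometry's own level has a barrier of 18.5 kcal/mol above the separated molecules, in electronic energy at B3LYP-D3(BJ)/def2-SVP in the gas phase. The first single point gives a barrier of 24.3 kcal/mol above the separated molecules, in electronic energy at B3LYP-D3(BJ)/def2-TZVP//B3LYP-D3(BJ)/def2-SVP in the gas phase. The second gives a barrier of 26.8 kcal/mol above the separated molecules, in electronic energy at B3LYP/6-31G(d)//B3LYP-D3(BJ)/def2-SVP in the gas phase. The third gives a barrier of 22.5 kcal/mol above the separated molecules, in electronic energy at ωB97X-D/def2-SVP//B3LYP-D3(BJ)/def2-SVP in the gas phase. The fourth gives a barrier of 29.4 kcal/mol above the separated molecules, in electronic energy at ωB97M-V/def2-TZVP//B3LYP-D3(BJ)/def2-SVP in the gas phase.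

Reaction energies get their own note, with the levels taken in that order again. For the geometry's own level the calculation has a reaction energy of 6.5 kcal/mol between the separate, relaxed molecules of the two sides, in electronic energy at B3LYP-D3(BJ)/def2-SVP in the gas phase. The first single point comes with a reaction energy of 7.2 kcal/mol between the separate, relaxed molecules of the two sides, in electronic energy at B3LYP-D3(BJ)/def2-TZVP//B3LYP-D3(BJ)/def2-SVP in the gas phase. The second comes with a reaction energy of 6.8 kcal/mol between the separate, relaxed molecules of the two sides, in electronic energy at B3LYP/6-31G(d)//B3LYP-D3(BJ)/def2-SVP in the gas phase. The third comes with a reaction energy of 4.3 kcal/mol between the separate, relaxed molecules of the two sides, in electronic energy at ωB97X-D/def2-SVP//B3LYP-D3(BJ)/def2-SVP in the gas phase. The fourth comes with a reaction energy of 5.3 kcal/mol between the separate, relaxed molecules of the two sides, in electronic energy at ωB97M-V/def2-TZVP//B3LYP-D3(BJ)/def2-SVP in the gas phase.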